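A: On seeing `CC(=O)N/[CH:3]=[CH:4]/[O:7][CH2:1][CH:8]=[CH2:6]` beside `CC(=O)N[C@@H:3]([CH2:6][CH:8]=[CH2:1])[CH:4]=[O:7]`, the forecaster thought of a shift through a six-membered ring without any intermediate. Read off the drawings: O7-C1 breaks, C3-C6 forms, C4-O7 rises to a double bond, C1-C8 rises to a double bond, C3-C4 drops to a single bond and C8-C6 drops to a single bond.

B: The acetamido group stands on C3, the carbon that takes the new bond. What did the forecaster make of that?

A: The forecaster reasoned that the nitrogen lone pair would feed the double bond next to it and, mistakenly, that it could steady positive character at C4 during the cleavage, though such a lone pair steadies a positive charge on the carbon that bears the nitrogen, here C3. It expected the step to be somewhat easier than with a bare vinyl ether. It also expected the carbon-oxygen bond to be stretched further than in the bare case, with the new carbon-carbon bond expected to stay quite long.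

B: And the ring is a boat.

A: Yes, the six reacting atoms form a boat. The forecaster expected a penalty for the boat over a chair. It reasoned from a reference value for the plain ether, which it would cut for the nitrogen group and raise again for the boat. On geometry, the forecaster argued that breaking should run slightly ahead of making, so the forming bond should be the longer of the two. With one bond partly broken and the other partly made, it guessed a central transition state.

B: Then geometry before energy. Where does the breaking bond start, and where does it stand at the saddle point?

A: The optimised path has O7-C1 at 1.42 Å at the reactant end of the path, and at the top it has O7-C1 at 2.04 Å at the transition state. For this bond, the forecast of 2.02 Å for O7-C1 is 0.02 Å shorter than the calculated value and counts as a hit.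

B: And the forming bond?

A: The saddle point has C3-C6 at 2.50 Å, on its way to C3-C6 at 1.54 Å at the product end of the path. The blind forecast of 2.30 Å for C3-C6 at the transition state is 0.20 Å shorter than the calculated value.

B: Lengths alone say nothing about how much bonding is there. What are the bond orders, and of which kind?

A: A word on definitions: the charges are IAO charges and the bond orders are of Wiberg's kind, in the IAO basis, at B3LYP-D3(BJ)/def2-SVP. The two bonds of interest show a bond order of 0.35 for O7-C1 at the transition state and a bond order of 0.23 for C3-C6. In terms of progress, O7-C1 has covered 63% of the way to its product bond order, while C3-C6 has covered 24% of the way to its product bond order.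

B: What about the four bonds that only change order?

A: The oxygen side shows a bond order of 1.45 for C4-O7 and a bond order of 1.43 for C3-C4. The allyl side shows a bond order of 1.42 for C1-C8 and a bond order of 1.56 for C8-C6.

B: Does the oxygen pick up charge as C1 leaves?

A: The oxygen carries -0.33 e on O7 at the reactant end of the path and then -0.42 e on O7 at the transition state.

B: How far along is the whole, then?

A: The calculation answers with an average: on average the two forming and breaking bonds stand at 43% of their change in bond order. As for the position on the path, the blind forecast that the transition state would be central holds: the transition state is central.

B: Now the energies. By which convention?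

A: Throughout, energies are given in enthalpy at ωB97M-V/def2-TZVP//B3LYP-D3(BJ)/def2-SVP in the gas phase, unless something else is named, and a barrier is counted from the reactant at its lowest located minimum. The step ends with a reaction energy in enthalpy between the separate, relaxed molecules of the two sides at ωB97M-V/def2-TZVP//B3LYP-D3(BJ)/def2-SVP in the gas phase that comes to -21.1 kcal/mol.

B: Does a surrounding medium touch the barrier?

A: For the polar case, going from the gas phase to the SMD (solvation model based on density) continuum model of acetonitrile at B3LYP-D3(BJ)/def2-SVP, in electronic energy, moves the barrier, counted from the reactant at its lowest located minimum, by 0.7 kcal/mol, which counts as about the same.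

B: And how high is the climb itself?

A: The computed saddle point stands for a 32.7 kcal/mol barrier in enthalpy above the reactant at its lowest located minimum at ωB97M-V/def2-TZVP//B3LYP-D3(BJ)/def2-SVP in the gas phase. The blind forecast of 31.0 kcal/mol for the barrier in enthalpy above the reactant at its lowest located minimum at ωB97M-V/def2-TZVP//B3LYP-D3(BJ)/def2-SVP in the gas phase lies 1.7 kcal/mol under the calculated value and counts as a hit.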